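I look at the drawing: `C/[CH:9]=[CH:1]\[CH:6]=[CH2:5].C/[N:8]=[CH:2]/c1ccncc1>>C[C@H:9]1[CH:1]=[CH:6][CH2:5][N:8](C)[C@H:2]1c1ccncc1`. The forecaster thought the imine would be a modest dienophile. As drawn, from left to right, this step is a hetero-Diels-Alder reaction of a diene with a heterodienophile. Partner A is `[CH2:5]=[CH:6]/[CH:1]=[CH:9]\C`, which bears C1, C5, C6 and C9, and partner B is `C/[N:8]=[CH:2]/c1ccncc1`, which bears C2 and N8.

I read the atoms one by one. C9 carries a methyl group and sits at one end of the diene. C5 is the methylene end at the other. C2 carries the pyridine ring. N8 carries a methyl group. Nothing in the drawing bears a formal charge. Two bonds form, C9-C2 and C5-N8. C1-C6 rises to a double bond. C9-C1 drops to a single bond. C6-C5 drops to a single bond. C2-N8 drops to a single bond as well. The product ring has six members: N8, C2, C9, C1, C6 and C5. I commit to that reading and go on.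

I follow the forecaster from here. The forecaster reasoned that no catalyst or acid would activate the imine. It thought the pyridine ring and the electronegative nitrogen would lower the empty orbital somewhat. It thought the methyl group on N8 would work against that. It judged the electronic matching to be mediocre. The forecaster concluded that the barrier should stand above that of a plain hydrocarbon cycloaddition with comparable groups.

Then the two new bonds. The forecaster expected marked asynchrony. It reasoned that C9-C2 would join two substituted termini. It thought the imine carbon would be the electrophilic site, and it judged carbon-carbon bonding to be the stronger driving interaction. So C9-C2 should be the more advanced bond, and C5-N8 should lag. The forecaster reasoned that the nitrogen lone pair would give C5-N8 a lower intrinsic bond order.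

Then the look of the saddle point. The forecaster pictured both bonds as partly formed. It pictured the diene as partly flattened toward the product ring. It concluded that the transition state should sit in the middle of the path.

I need energies now. Unless something else is named, an energy here is an electronic energy with zero-point energy at ωB97M-V/def2-TZVP on geometries from B3LYP-D3(BJ)/def2-SVP in the gas phase and a barrier is counted from the separated molecules. The step as a whole comes with a -25.7 kcal/mol reaction energy at ωB97M-V/def2-TZVP//B3LYP-D3(BJ)/def2-SVP in the gas phase, in electronic energy with zero-point energy, between the separate, relaxed molecules of the two sides.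

The climb to the saddle point is next. With the saddle point and the minima on both sides kept as optimised at B3LYP-D3(BJ)/def2-SVP, the barrier in electronic energy with zero-point energy above the separated molecules in the gas phase comes to 21.8 kcal/mol at B3LYP-D3(BJ)/def2-SVP, 20.1 kcal/mol at PBE0-D3(BJ)/def2-SVP, 28.0 kcal/mol at ωB97X-D/6-311+G(d,p), 26.1 kcal/mol at ωB97X-D/def2-SVP and 30.7 kcal/mol at ωB97M-V/def2-TZVP. The blind forecast of 27.0 kcal/mol for the barrier in electronic energy with zero-point energy above the separated molecules at ωB97M-V/def2-TZVP//B3LYP-D3(BJ)/def2-SVP in the gas phase was 3.7 kcal/mol too low.

Two media come now. The barrier, counted from the separated molecules, moves by 0.8 kcal/mol on the way from the gas phase into a conductor-like polarizable continuum model of toluene, at B3LYP-D3(BJ)/def2-SVP, in electronic energy: the two values count as about the same. The barrier, counted from the separated molecules, rises by 1.5 kcal/mol on the way from the gas phase into a conductor-like polarizable continuum model of acetonitrile, at B3LYP-D3(BJ)/def2-SVP, in electronic energy.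

I ask what each molecule pays for its shape at the saddle point. The electronic distortion energy of partner A at B3LYP-D3(BJ)/def2-SVP in the gas phase, 21.2 kcal/mol, is larger than that of partner B, 6.0 kcal/mol. Once distorted, the pair shows an electronic interaction energy of -7.5 kcal/mol between the two distorted partners at the transition state at B3LYP-D3(BJ)/def2-SVP in the gas phase. The frontier orbitals are my next stop. The gap from the HOMO of partner A to the LUMO of partner B at B3LYP-D3(BJ)/def2-SVP, 4.5 eV, is smaller than the gap from the HOMO of partner B to the LUMO of partner A at B3LYP-D3(BJ)/def2-SVP, 6.2 eV.

Now the saddle point itself. The reacting atoms form a ring of six atoms, and the path is exo. The optimised structure has C9-C2 measuring 2.99 Å at the transition state. The forecast of 2.15 Å for C9-C2 was 0.84 Å too short.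

For the nitrogen end I read C5-N8 measuring 1.79 Å. The forecast of 2.35 Å for C5-N8 was 0.56 Å too long. In the product ring I find C9-C2 measuring 1.56 Å at the product end of the path and C5-N8 measuring 1.46 Å.

How far have the bonds come? By bond order is meant the Wiberg bond order in the IAO basis, by charge the IAO charge, at B3LYP-D3(BJ)/def2-SVP. The bond order of C9-C2 at the transition state, 0.14, is smaller than that of C5-N8, 0.58. The carbon chain of the diene shows a bond order of 1.31 for C1-C6 at the transition state, a bond order of 1.62 for C9-C1 and a bond order of 1.32 for C6-C5. The old imine bond shows a bond order of 1.50 for C2-N8. C9-C2 has made 15% of its change in bond order. C5-N8 has made 57% of its change in bond order. On average the two forming bonds stand at 36% of their change in bond order. Along the path C5-N8 changes before C9-C2. The blind forecast that C9-C2 would be the more advanced bond and C5-N8 would lag does not hold. The structure has a synchronicity of 0.41 at the transition state. The path has a single stage. The blind forecast that the transition state would be central does not hold: this is an early transition state.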